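Which bonds, by their atom labels, have to be made and broken in this step: `C[O:9][CH2:4][CH:1](C)[N:8](C)N>>C[O:9][CH:1](C)[CH2:4][N:8](C)N`? Sorted by what happens to the bonds, this step stands with steps that start from one molecule, from two public data sets, recomputed alike, in which likewise a carbon-nitrogen bond forms, a carbon-oxygen bond forms, a carbon-nitrogen bond breaks and a carbon-oxygen bond breaks. The class takes in which changing bonds share an atom and leaves out all else in a structure; in size the members go up to 10 non-hydrogen atoms.

Read the labels and you have your answer: C4-N8 forms and C1-O9 forms, while C4-O9 breaks and C1-N8 breaks. What are you looking at in the reactant, `C[O:9][CH2:4][CH:1](C)[N:8](C)N`? It is a hydrazine with a carbon chain on one nitrogen. N8 bears a methyl group, an amino group and C1. C1 bears a methyl group, one hydrogen and C4, and C4 is a methylene carbon that bears O9. O9 carries a methyl group: it is the oxygen of a methyl ether. How many atoms does the change touch? Four: C1, C4, N8 and O9, and at the saddle point these reacting atoms form a ring of four atoms. What is new in the product, `C[O:9][CH:1](C)[CH2:4][N:8](C)N`? The methoxy group now stands on C1, beside that carbon's methyl group and hydrogen, and the methylated hydrazine nitrogen N8 now stands on the methylene carbon C4.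

Electronic energies in the gas phase, barriers from the minimum at the reactant end of the path; both levels on geometries from B3LYP-D3(BJ)/def2-SVP. At B3LYP/def2-SVP this step's barrier is 81.2 kcal/mol, at B3LYP-D3(BJ)/def2-SVP 81.4 kcal/mol: a move by +0.2 kcal/mol. Over 107 steps of the class, computed alike, that change has a median of -0.2 kcal/mol; its middle eight tenths run from -0.8 kcal/mol to +0.3 kcal/mol: this step lies inside that span. -0.2 kcal/mol: so small is the class's median move between B3LYP/def2-SVP and B3LYP-D3(BJ)/def2-SVP; for a next step of this class computed alike the allowance is what matters, 0.6 kcal/mol around the barrier at B3LYP/def2-SVP with the median added; eight of ten or more of the counted steps lay inside. This step's own barriers, 81.2 kcal/mol at B3LYP/def2-SVP and 81.4 kcal/mol at B3LYP-D3(BJ)/def2-SVP, differ by 0.2 kcal/mol; the sum with the median, 81.0 kcal/mol, is 0.4 kcal/mol off, within the allowance; for this one step adding the median widens the miss. This step belongs to the 107 steps counted.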